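`COC(=O)[c:5]1nc[cH:1][n:4][n:8]1.c1cncc([C:2]#[CH:6])c1`

C5-C2 and C1-C6 have to form, and C5-N8 and N4-C1 have to break, across this scheme: `COC(=O)[c:5]1nc[cH:1][n:4][n:8]1.c1cncc([C:2]#[CH:6])c1>>COC(=O)[c:5]1nc[cH:1][cH:6][c:2]1-c1cccnc1.[N:4]#[N:8]`. As drawn, from left to right, this step is a Diels-Alder reaction of a triazine or pyridazine with an alkyne in which dinitrogen leaves in the same kinetic step. From the saddle point the path followed at this level leads down to the aromatic ring and dinitrogen and passes the bicyclic adduct's geometry without stopping at a minimum. On the left stands `COC(=O)[c:5]1nc[cH:1][n:4][n:8]1`, a six-membered ring with three nitrogen atoms: N4 and N8, bonded to each other, and a third that carries no label. Its two reacting carbons are C5 and C1. C5 bears a methyl ester group, attached through the carbonyl carbon, and C1 bears one hydrogen. N4 and N8 carry no substituent. Its partner is `[CH:6]#[C:2]c1cccnc1`, a pyridine ring with an alkyne on one ring carbon. The triple bond of that alkyne joins C2 and C6. C2 is the alkyne carbon attached to the pyridine ring, and C6 is the terminal carbon, with one hydrogen. On the right stand two molecules as well. The larger one, `COC(=O)[c:5]1nc[cH:1][cH:6][c:2]1-c1cccnc1`, contains a new pyridine ring, and of the six atoms of this ring, four come from the triazine and two from the alkyne. In it, C5 bears the ester group and C2 bears the pyridine ring of the alkyne partner, through a single bond between the two rings. The smaller one, `[N:4]#[N:8]`, is dinitrogen: N4 and N8 joined by a triple bond, with no carbon attached to either atom. The geometries, the harmonic frequencies and the energies all come from one level, B3LYP-D3(BJ)/def2-SVP in the gas phase; in this class two molecules become two others; each reaction energy is the difference between the separate, relaxed molecules of the two sides: what the product side has, less what the reactant side has. The electronic reaction energy of this step, -99.8 kcal/mol, becomes -99.0 kcal/mol with zero-point energy: the correction amounts to +0.8 kcal/mol. The correction is a change in zero-point energy, the energy that every vibration keeps even at absolute zero: the product side's less the reactant side's. Over all 2,071 computed steps in which two molecules become two others, whatever their class, none larger than 23 non-hydrogen atoms, the middle one of the corrections is +1.2 kcal/mol; four in five stay between -0.2 kcal/mol and +1.8 kcal/mol; for a similar step of a class not counted here: add 1.2 kcal/mol to its electronic reaction energy; margin 1.4 kcal/mol. A step run backwards has the opposite correction, though, so that estimate holds only for steps like those counted. +1.0 kcal/mol is the median correction of 156 counted steps of this one class; four in five of them lie from +0.6 kcal/mol to +1.4 kcal/mol; this step's own correction lies inside that range. The reaction energy with zero-point energy of a further step of this class is estimated by its electronic reaction energy plus 1.0 kcal/mol, the margin being 0.4 kcal/mol, as far as that range reaches from the median; a margin here is on the correction alone, not on the reaction energy's own accuracy. On this step, by the count of molecules alone, -99.8 kcal/mol plus 1.2 kcal/mol gives -98.6 kcal/mol, 0.4 kcal/mol from the computed -99.0 kcal/mol: inside the count's margin of 1.4 kcal/mol. By the class's median, -99.8 kcal/mol plus 1.0 kcal/mol, the estimate for this step is -98.8 kcal/mol: a gap of 0.2 kcal/mol to the computed -99.0 kcal/mol, inside the class's margin of 0.4 kcal/mol; of the two the class's rule lands nearer.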